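You asked how high the barrier is for `C[N:1](O[CH:2]=[CH2:4])[CH:7]=O>>C[N:1]1O[C@H:2]1[CH2:4][CH:7]=O` and what the transition state looks like.

On seeing these structures, the forecaster pictured a formyl group shifting from N1 to C4, with N1 closing onto C2. Before we follow that reasoning, let us read the drawings slowly, since anyone can do that part without a computer. In the drawn reactant, N1 is joined to a methyl group, to the formyl carbon C7 and to an oxygen. That oxygen bears a vinyl group whose carbons are C2 and C4. In the drawn product, N1, the oxygen and C2 make a three-membered ring, C2 carries C4, and C4 now carries the formyl carbon C7. So C7-C4 forms, N1-C2 forms and N1-C7 breaks, and C2-C4 drops to a single bond.

Now back to the forecaster and the cost of all this. The forecaster reasoned that the new three-membered ring would be costly. It thought that giving up the stabilising link between N1 and C7 would add to the bill. It also expected the short chain to bend hard for C4 to reach C7 and for C2 to reach N1. The forecaster concluded that the barrier would stand among those of the most demanding pericyclic-type rearrangements.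

The same reasoning went on to the geometry at the top of the climb. The forecaster expected C7-C4 to stay long there because carbon-carbon bond formation should trail. It expected N1-C2 to be shorter than C7-C4 because the more electronegative nitrogen would be closing the small ring. With N1-C7 only partly stretched and both new bonds partly formed, the saddle point should sit near the middle of the path.

Now we can put the questions to the calculation, one at a time, and we begin with the terms in which energies are stated. Energies are given in electronic energy at ωB97M-V/def2-TZVP//B3LYP-D3(BJ)/def2-SVP in the gas phase, unless something else is named, and a barrier is counted from the minimum at the reactant end of the path. What kind of route connects the two ends? The path has a single stage.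

How high is the climb along that route? With the saddle point and the minima on both sides kept as optimised at B3LYP-D3(BJ)/def2-SVP, the barrier in electronic energy above the minimum at the reactant end of the path in the gas phase comes to 73.3 kcal/mol at B3LYP-D3(BJ)/def2-SVP, 71.7 kcal/mol at M06-2X/def2-TZVP and 71.5 kcal/mol at ωB97M-V/def2-TZVP. The blind forecast of 45.0 kcal/mol for the barrier in electronic energy above the minimum at the reactant end of the path at ωB97M-V/def2-TZVP//B3LYP-D3(BJ)/def2-SVP in the gas phase lies 26.5 kcal/mol under the calculated value. Beside the climb stands a 10.8 kcal/mol reaction energy in electronic energy between the minima at the two ends of the path at ωB97M-V/def2-TZVP//B3LYP-D3(BJ)/def2-SVP in the gas phase.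

Next we look at the atoms at the top of the climb, taking one bond at a time. What about the new carbon-carbon bond? The optimised structures give C7-C4 at 1.52 Å at the product end of the path and C7-C4 at 2.13 Å at the transition state. The forecast of 2.15 Å for C7-C4 is 0.02 Å longer than the calculated value and counts as a hit.

Then comes the bond that closes the ring. The calculation has N1-C2 at 1.42 Å at the product end of the path and N1-C2 at 1.64 Å at the transition state. The forecast of 1.95 Å for N1-C2 is 0.31 Å longer than the calculated value.

The third bond is the one that has to give way, the link between nitrogen and the formyl carbon. Its computed values are N1-C7 at 1.38 Å at the reactant end of the path and N1-C7 at 1.59 Å at the transition state.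

Lengths are one measure, and the electrons offer another, so we need to define the terms for that too. Here the bond orders are of Wiberg's kind, in the IAO basis and the charges are IAO charges, at B3LYP-D3(BJ)/def2-SVP. Let us take the charges atom by atom, each with its starting value beside it. The carbon bound to oxygen has 0.06 e on C2 at the reactant end of the path and 0.22 e on C2 at the transition state. The vinyl end has -0.35 e on C4 at the reactant end of the path and -0.48 e on C4 at the transition state. The formyl carbon has 0.30 e on C7 at the reactant end of the path and 0.29 e on C7 at the transition state. The nitrogen has -0.02 e on N1 at the reactant end of the path and 0.02 e on N1 at the transition state.

What do the bonds themselves carry at the top? The calculation assigns a C7-C4 bond order of 0.39, an N1-C2 bond order of 0.56 and an N1-C7 bond order of 0.74. The old vinyl link comes with a C2-C4 bond order of 1.28.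

How far has each bond come on its way between the two ends? C7-C4 stands at 40% of its change in bond order; N1-C2 stands at 57% of its change in bond order; N1-C7 stands at 37% of its change in bond order. The three forming and breaking bonds have made 45% of their change in bond order on average, and the step has a synchronicity of 0.86 at the transition state. As for where the saddle point lies along the path, the blind forecast that the transition state would be central holds: the saddle point is central.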